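`C/[N:6]=[C:4](N)/[N:5]=[CH:8]\[CH2:9]C`

Let us start with what sits on the board. C4 carries an amino group and stands between N5 and N6; N6 carries a methyl group; C8 bears one hydrogen and is joined to N5; and C9 is the methylene carbon of the ethyl group on C8. Here is the step as we draw it: `C/[N:6]=[C:4](N)/[N:5]=[CH:8]\[CH2:9]C>>C[N:6]([C:4](N)=[N+:5]=[CH-:8])[CH2:9]C`.

Reading the two sides against each other, we see the ethyl group leave C8 and arrive on N6 through C9. So C9-N6 forms and C9-C8 breaks, while C4-N6 drops to a single bond and C4-N5 rises to a double bond. On the right-hand side we draw a formal negative charge on C8 and a formal positive charge on N5.

What should such a shift cost? The forecaster pictured C9 moving across the chain with its bonding electrons (a mistake, since as drawn that pair stays on C8) while only weakly held at both ends. The forecaster reasoned that an alkyl group would bridge poorly, since it would offer no low-lying orbital. The forecaster argued that the isolated negative carbon C8 would make the step strongly uphill; it concluded that the transition state should resemble that product and lie late. The forecaster expected C9 to detach largely from C8 before it could reach N6. C9-C8 should therefore lengthen in a first phase, and C9-N6 should close up only in a second phase. The path would thus show two distinguishable stages around one transition state. The forecaster judged the barrier from the weakly held carbon and the very high-energy product.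

Now we walk the path from the reactant end. What follows is electronic energy at B3LYP-D3(BJ)/def2-SVP in the gas phase wherever nothing else is named, with each barrier counted from the minimum at the reactant end of the path, and the bond orders are of Wiberg's kind, in the IAO basis. Take C9 and its two partners, N6 and C8: at 4% of the stretch of the path in which the bonds change the electronic energy at B3LYP-D3(BJ)/def2-SVP in the gas phase is 36.1 kcal/mol above the minimum at the reactant end of the path, with C9-N6 at 2.41 Å (bond order 0.03), C9-C8 at 1.78 Å (0.92).

Where does the transition state lie? The transition state comes at 60% of the stretch of the path in which the bonds change. The blind forecast that the transition state would be late does not hold: judged by how far the bond changes have come, the transition state is central.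

How high is it? We find a 90.4 kcal/mol barrier in electronic energy above the minimum at the reactant end of the path at B3LYP-D3(BJ)/def2-SVP in the gas phase. Right beside it stands a 94.6 kcal/mol barrier in electronic energy above the minimum at the reactant end of the path at ωB97M-V/def2-TZVP//B3LYP-D3(BJ)/def2-SVP in the gas phase. The blind forecast of 65.0 kcal/mol for the barrier in electronic energy above the minimum at the reactant end of the path at B3LYP-D3(BJ)/def2-SVP in the gas phase came out 25.4 kcal/mol too low.

On the sequence at C9, the blind forecast that C9-C8 would change before C9-N6 along the path stays open: the calculation does not settle it. As for the shape of the profile, the forecast that the path would run in two stages does not hold: the path has a single stage.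

We return to C9 once more, with its bonds to N6 and C8: at 99% of the stretch of the path in which the bonds change the electronic energy at B3LYP-D3(BJ)/def2-SVP in the gas phase is 64.3 kcal/mol above the minimum at the reactant end of the path, with C9-N6 at 1.56 Å (bond order 0.93), C9-C8 at 2.63 Å (0.05). The point at 99% of that stretch is not the path's end: its energy stands 19.4 kcal/mol above the minimum at the product end of the path. The calculation gives a reaction energy in electronic energy between the minima at the two ends of the path at B3LYP-D3(BJ)/def2-SVP in the gas phase that comes to 44.9 kcal/mol.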